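How high is the barrier when these two molecules meet, and how long are the two new bonds at the transition state?

Let us begin with what the forecaster could see, and what not. It had the two structures, the bonds that change, the level, the medium and the question that was asked. It had no number of the calculation: no energy, no distance, no bond order. So read the drawing the way it had to, from the atoms up. The step is this: `Clc1ccc([C:1]#[N+:6][S-:9])cc1.C1CC1[C:3]#[CH:2]>>Clc1ccc(-[c:1]2[n:6][s:9][c:3](C3CC3)[cH:2]2)cc1`. The step drawn here, read from left to right, is a 1,3-dipolar cycloaddition of a nitrile sulfide to an alkyne. Partner A is `[S-:9][N+:6]#[C:1]c1ccc(Cl)cc1`, which bears C1, N6 and S9, and partner B is `[CH:2]#[C:3]C1CC1`, which bears C2 and C3.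

Go through the atoms one at a time. In partner A, C1 carries the benzene ring with its chlorine and is joined by a triple bond to N6. N6 is joined to S9, which ends the chain. The drawing gives N6 a plus charge and S9 a minus charge. In partner B, C2 and C3 are joined by a triple bond, C2 carries a hydrogen, and C3 carries the cyclopropyl ring. Two bonds must form, C1-C2 and S9-C3. Walk round the product ring and you meet C1, N6, S9, C3 and C2.

Now follow the reasoning that the forecaster built on this drawing. The forecaster judged partner A to be a reactive dipole. It reasoned that closing the new ring would make the step strongly exergonic. The forecaster concluded that the transition state should come early, with both new bonds still long. It reasoned that the greater size of sulfur should keep S9-C3 clearly longer than C1-C2 at that point. The forecaster reasoned that bringing two molecules together would cost translational and rotational entropy, and it expected that cost to raise the free-energy barrier above the electronic one.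

Those are the expectations. Now we open the calculation and take it in a fixed order: geometry, then bond orders and charges, then energies. The path has a single stage, and the saddle point on it has a single imaginary frequency of 373i cm-1. C1-C2 makes up 80% of the stretching of the two forming bonds in the imaginary mode, and S9-C3 makes up 20% of the stretching of the two forming bonds in the imaginary mode.

How far apart are the reacting atoms at the top of the path? Hold on to the two forming bonds, because every length below belongs to one of them. Take the carbon-carbon contact: the optimised structure has a C1-C2 distance of 2.25 Å at the transition state. The forecast of 2.25 Å for C1-C2 came out exactly right, which counts as a hit. At the sulfur end, the same structure has an S9-C3 distance of 2.87 Å. The forecast of 2.55 Å for S9-C3 came out 0.32 Å too short. For scale, the ring at the end of the path has a C1-C2 distance of 1.44 Å at the product end of the path and an S9-C3 distance of 1.73 Å.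

Distances are one measure, and electrons give another. By bond order is meant the Wiberg bond order in the IAO basis, by charge the IAO charge, at B3LYP-D3(BJ)/def2-SVP. At the saddle point the new contacts carry a C1-C2 bond order of 0.25 at the transition state and an S9-C3 bond order of 0.18. The two triple bonds of the drawn partners show a C1-N6 bond order of 2.14 and a C2-C3 bond order of 2.59. How far have the new bonds come? C1-C2 stands at 20% of its change in bond order, and S9-C3 stands at 16% of its change in bond order. On average the two forming bonds stand at 18% of their change in bond order, with a synchronicity of 0.87 at the transition state. The blind forecast that the transition state would be early holds: the transition state is early.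

Where do the charges stand? For S9, set a charge of -0.10 e on S9 at the reactant end of the path beside a charge of 0.01 e on S9 at the transition state. For C1, set a charge of 0.12 e on C1 at the reactant end of the path beside a charge of 0.11 e on C1 at the transition state. The partners as wholes carry a net charge of 0.00 e on partner A at the transition state and a net charge of 0.00 e on partner B at the transition state. On the orbital side, the gap from the HOMO of partner A to the LUMO of partner B at B3LYP-D3(BJ)/def2-SVP, 6.7 eV, is larger than the gap from the HOMO of partner B to the LUMO of partner A at B3LYP-D3(BJ)/def2-SVP, 4.7 eV.

And what does the step cost? Energies are given in free energy (harmonic, 1 M) at ωB97M-V/def2-TZVP//B3LYP-D3(BJ)/def2-SVP in the gas phase, unless something else is named, and a barrier is counted from the separated molecules. For the two ends of the step, the calculation sets a reaction energy of -72.0 kcal/mol in free energy (harmonic, 1 M) between the separate, relaxed molecules of the two sides at ωB97M-V/def2-TZVP//B3LYP-D3(BJ)/def2-SVP in the gas phase. The way up can be split into what the partners pay and what they get back. Distortion comes next, and the electronic distortion energy of partner B at B3LYP-D3(BJ)/def2-SVP in the gas phase, 6.9 kcal/mol, is smaller than that of partner A, 13.2 kcal/mol. The 13.2 kcal/mol of electronic energy to distort partner A, the 6.9 kcal/mol of electronic energy to distort partner B and the electronic interaction energy of -12.9 kcal/mol between them add up to the barrier of 7.2 kcal/mol in electronic energy above the separated molecules at B3LYP-D3(BJ)/def2-SVP in the gas phase. Going from the gas phase to the SMD (solvation model based on density) continuum model of toluene at B3LYP-D3(BJ)/def2-SVP, in electronic energy, raises the barrier, counted from the separated molecules, by 2.3 kcal/mol. Going from the gas phase to the SMD (solvation model based on density) continuum model of acetonitrile at B3LYP-D3(BJ)/def2-SVP, in electronic energy, raises the barrier, counted from the separated molecules, by 3.0 kcal/mol.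

That leaves the free-energy barrier you asked about, taken from one level to the next. With the saddle point and the minima on both sides kept as optimised at B3LYP-D3(BJ)/def2-SVP, the barrier in free energy (harmonic, 1 M) above the separated molecules in the gas phase comes to 17.1 kcal/mol at B3LYP-D3(BJ)/def2-SVP, 23.8 kcal/mol at B3LYP/6-31G(d), 16.5 kcal/mol at B3LYP-D3(BJ)/6-31G(d), 19.4 kcal/mol at B3LYP-D3(BJ)/def2-TZVP and 21.4 kcal/mol at ωB97M-V/def2-TZVP. The blind forecast of 22.0 kcal/mol for the barrier in free energy (harmonic, 1 M) above the separated molecules at ωB97M-V/def2-TZVP//B3LYP-D3(BJ)/def2-SVP in the gas phase came out 0.6 kcal/mol too high, which counts as a hit.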